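Study notes, starting at the reactant end of the path: two separate molecules, with none of the new bonds drawn yet. The whole step as drawn is `CC[C:1](C)=[N+:2]=[N-:9].C[C:7](C)=[S:6]>>CC[C@@:1]1(C)[N:2]=[N:9][C:7](C)(C)[S:6]1`. The step drawn here, read from left to right, is a 1,3-dipolar cycloaddition of a diazo compound to a thiocarbonyl group.

Take the diazo compound on its own, `CC[C:1](C)=[N+:2]=[N-:9]`. C1 carries a methyl group and an ethyl group and is double-bonded to N2, and N2 is double-bonded to the terminal N9. N2 holds the formal plus charge and N9 the formal minus charge. The other molecule is `C[C:7](C)=[S:6]`. C7 carries two methyl groups and a double bond to S6, and neither of these two atoms has a formal charge.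

Now the right-hand side, `CC[C@@:1]1(C)[N:2]=[N:9][C:7](C)(C)[S:6]1`. Read round the ring: C1 to N2, N2 to N9, N9 to C7, C7 to S6, and S6 back to C1. That makes a ring of five atoms. The diazo compound brings three of them, C1, N2 and N9, and the other molecule brings two, C7 and S6. C1 keeps its methyl and ethyl groups, C7 keeps its two methyl groups, and the drawn ring has no formal charges.

Two bonds form: C1-S6 and N9-C7. C1-N2 drops to a single bond, and S6-C7 drops to a single bond. N2-N9 is drawn double on both sides.

Next comes the path itself. The level is B3LYP-D3(BJ)/def2-SVP in the gas phase and the energies are given in electronic energy, unless something else is named; a barrier is counted from the complex of the two partners. By bond order is meant the Wiberg bond order in the IAO basis. The atoms to watch are C1 with S6 and N9 with C7: 3% into the stretch of the path in which the bonds change, the electronic energy at B3LYP-D3(BJ)/def2-SVP in the gas phase stands at 1.5 kcal/mol above the complex of the two partners; C1-S6 is 2.84 Å long (bond order 0.08), N9-C7 is 2.64 Å long (0.09).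

Where does the transition state lie? The transition state lies at 38% of the stretch of the path in which the bonds change.

How high is that point? The calculation puts it at a 4.5 kcal/mol barrier in electronic energy above the complex of the two partners at B3LYP-D3(BJ)/def2-SVP in the gas phase, with a 5.4 kcal/mol barrier in electronic energy above the complex of the two partners at ωB97M-V/def2-TZVP//B3LYP-D3(BJ)/def2-SVP in the gas phase beside it.

How far have the forming bonds come at that point? The two forming bonds have made 27% of their change in bond order at the transition state, on average: by that measure (under 40% early, over 60% late) it is early; where it lies on the way, in per cent of the stretch, is another measure.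

Along the path the bonds change in one stage.

Now look at C1-S6 and N9-C7 again: 97% into the stretch of the path in which the bonds change, the electronic energy at B3LYP-D3(BJ)/def2-SVP in the gas phase stands at 20.6 kcal/mol below the complex of the two partners; C1-S6 is 2.02 Å long (bond order 0.86), N9-C7 is 1.53 Å long (0.93). At 97% of that stretch the path is not yet at its end: the energy there lies 5.1 kcal/mol above the minimum at the product end of the path. For the step as a whole, the calculation finds a reaction energy in electronic energy between the minima at the two ends of the path at B3LYP-D3(BJ)/def2-SVP in the gas phase that comes to -25.7 kcal/mol. On the same geometries the more reliable ωB97M-V/def2-TZVP gives this step a reaction energy of -34.2 kcal/mol.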